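`COC(=O)C[N+:3](=[CH2:2])[O-:1].CCC[CH:8]=[CH2:5]`

Notes to self on this step. Two bonds have to be made, C2-C8 and O1-C5, and no bond breaks outright. The whole change as drawn: `COC(=O)C[N+:3](=[CH2:2])[O-:1].CCC[CH:8]=[CH2:5]>>CCC[C@@H:8]1[CH2:2][N:3](CC(=O)OC)[O:1][CH2:5]1`. The step drawn here, read from left to right, is a 1,3-dipolar cycloaddition of a nitrone to an alkene.

Now the structures, atom by atom. In `COC(=O)C[N+:3](=[CH2:2])[O-:1]`, C2 is a bare methylene end doubly bonded to N3, N3 carries the formal plus charge, O1 carries the formal minus charge, and N3 also bears a methylene linked to the ester group. In `CCC[CH:8]=[CH2:5]`, C8 carries the propyl group and is doubly bonded to C5, a terminal methylene. So C2 pairs with C8, and O1 pairs with C5.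

In `CCC[C@@H:8]1[CH2:2][N:3](CC(=O)OC)[O:1][CH2:5]1`, the atoms C2, N3, O1, C5 and C8 make up a five-membered ring, with the propyl group on C8 and the ester-bearing chain on N3. O1 sits between N3 and C5, so the ring has its nitrogen and oxygen next to each other. C2 ends up bonded to N3, C8 and two hydrogens. C5 ends up bonded to C8, O1 and two hydrogens. C2-N3 drops to a single bond. C8-C5 drops to a single bond. N3-O1 is drawn single on both sides, and the drawn ring carries neither formal charge. The ester group and the propyl chain stay untouched in the drawing.

The transition state here is the endo one, with the propyl group as reference, and its reacting atoms form a ring of five atoms.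

Conventions next. What follows is electronic energy at B3LYP-D3(BJ)/def2-SVP in the gas phase, with each barrier counted from the complex of the two partners, wherever nothing else is named. Also, the charges are IAO charges and the bond orders are of Wiberg's kind, in the IAO basis.

The pairs to watch along the path are C2 with C8 and O1 with C5. 25% into the stretch of the path in which the bonds change, the electronic energy at B3LYP-D3(BJ)/def2-SVP in the gas phase stands at 8.6 kcal/mol above the complex of the two partners; C2-C8 is 2.46 Å long (bond order 0.14), O1-C5 is 2.41 Å long (0.13).

Where does the transition state lie? The transition state lies at 49% of the stretch of the path in which the bonds change.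

And how high is it? The calculation gives a 12.9 kcal/mol barrier at B3LYP-D3(BJ)/def2-SVP in the gas phase, in electronic energy, above the complex of the two partners. Beside that stands a 16.3 kcal/mol barrier at ωB97M-V/def2-TZVP//B3LYP-D3(BJ)/def2-SVP in the gas phase, in electronic energy, above the complex of the two partners.

Is this transition state early or late? Early or late is judged here by the bond orders: on average the two forming bonds have come 38% of their way at the transition state (early under 40%, late over 60%), which makes it early; the place on the way, in per cent of the stretch, is a second measure. Along the path the bonds change in one stage.

On the product side of the saddle point, C2-C8 and O1-C5 are again the bonds to read. 96% into the stretch of the path in which the bonds change, the electronic energy at B3LYP-D3(BJ)/def2-SVP in the gas phase stands at 16.5 kcal/mol below the complex of the two partners; C2-C8 is 1.60 Å long (bond order 0.94), O1-C5 is 1.63 Å long (0.86). The path goes on beyond the point at 96% of that stretch: the energy there is still 10.4 kcal/mol above the minimum at the product end of the path. The step comes with a reaction energy of -26.9 kcal/mol at B3LYP-D3(BJ)/def2-SVP in the gas phase, in electronic energy, between the minima at the two ends of the path.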